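Let me start with what is drawn. On one side stands `[Cl:4][C:2][Cl:8]`: a single carbon, C2, carrying two chlorines, Cl4 and Cl8, and nothing else. C2 has no hydrogen. On the other side stands `[CH:3]#[C:5]C(C)(C)C`. Its triple bond joins C3 and C5. C3 is the terminal carbon and bears one hydrogen. C5 bears the tert-butyl group. So the two ends of the alkyne differ: a lone hydrogen on one, a branched group of four carbons on the other.

As drawn, from left to right, this step is an addition of a singlet carbene to an alkyne (a cyclopropene forms).

Now the bonds. C2-C3 forms. C2-C5 forms. Both new bonds end on the same carbon. C3-C5 is drawn triple on the left and double on the right. The drawn product, `CC(C)(C)[C:5]1=[CH:3][C:2]1([Cl:4])[Cl:8]`, has a ring of three atoms. C2, C3 and C5 are its members. Both chlorines are still drawn on C2, and the tert-butyl group is still drawn on C5.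

What should happen, judging by the structures alone? Here I set down what a forecaster expected from them. The forecaster pictured C2 adding across the triple bond in one stage, with no intermediate. The forecaster reasoned that the tert-butyl group would push C2 toward C3. It reasoned that the same group would also make the pi density richer at C3, where the empty orbital of the carbene should want to bond. So C2-C3 should run ahead of C2-C5, and the second bond should close later. The forecaster thought that a triple bond would hold its pi electrons tightly, so a barrier should remain above the complex of the two partners. The forecaster concluded that the transition state would be early, since C2-C3 should be forming while C2-C5 should only be beginning.

I want three things from the numbers: where the top lies, what its height is, and whether the two new bonds move together. So I turn to the calculation. Energies are given in electronic energy at B3LYP-D3(BJ)/def2-SVP in the gas phase, unless something else is named, and a barrier is counted from the complex of the two partners. The charges are IAO charges and the bond orders are of Wiberg's kind, in the IAO basis.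

The atoms to watch are the two alkyne carbons and their distances from C2. I stop at one point on the climb and read both distances, with a bond order beside each. At 24% of the stretch of the path in which the bonds change the electronic energy at B3LYP-D3(BJ)/def2-SVP in the gas phase is 2.5 kcal/mol above the complex of the two partners, with C2-C3 at 2.67 Å (bond order 0.18), C2-C5 at 2.36 Å (0.16).

Where is the top of the climb? The transition state comes at 35% of the stretch of the path in which the bonds change. How high is it? The calculation arrives at a barrier in electronic energy above the complex of the two partners at B3LYP-D3(BJ)/def2-SVP in the gas phase that comes to 2.8 kcal/mol. Beside it goes a barrier in electronic energy above the complex of the two partners at ωB97M-V/def2-TZVP//B3LYP-D3(BJ)/def2-SVP in the gas phase that comes to 5.7 kcal/mol. As for the height, the blind forecast of 8.0 kcal/mol for the barrier in electronic energy above the complex of the two partners at B3LYP-D3(BJ)/def2-SVP in the gas phase lies 5.2 kcal/mol over the calculated value. The blind forecast that the transition state would be early holds: judged by how far the bond changes have come, the transition state is early.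

Do the two new bonds change together, or one after the other? I compare them at the saddle point. At the transition state, C2-C5 and C2-C3 are about equally far along. I also want the place on the path where each bond passes through its middle. C2-C3 is half changed at 54% of the stretch of the path in which the bonds change, and C2-C5 is half changed at 50% of that stretch. The blind forecast that C2-C3 would change before C2-C5 along the path stays open: the calculation does not settle it. Turning to the shape of the path, the forecast that the path would run in one stage holds: along the path the bonds change in one stage.

Now I cross to the other side of the saddle and stop once more. Again I read the two distances from C2 and the two bond orders. At 98% of the stretch of the path in which the bonds change the electronic energy at B3LYP-D3(BJ)/def2-SVP in the gas phase is 50.6 kcal/mol below the complex of the two partners, with C2-C3 at 1.67 Å (bond order 0.92), C2-C5 at 1.46 Å (1.00). Still, the point at 98% of that stretch is not the path's end: its energy stands 18.5 kcal/mol above the minimum at the product end of the path. The calculation gives a reaction energy of -69.1 kcal/mol in electronic energy between the minima at the two ends of the path at B3LYP-D3(BJ)/def2-SVP in the gas phase.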